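Read off the drawing `C=[C:8](N=C=O)[N+:9]#[C-:5]>>C=[C:8](N=C=O)[C:5]#[N:9]`, the reacting carbon C8 is an alkene carbon with three neighbours: the methylene end through its double bond, the nitrogen of an isocyanate group, and N9 of an isocyano group. In this step, as in every member of its class, a carbon-carbon bond forms and a carbon-nitrogen bond breaks; the members are steps that start from one molecule, all from a public data set and recomputed here. In the steps of one class the same bonds change and the same ones share an atom; the members have at most 10 non-hydrogen atoms.

The reactant is a single open-chain molecule of seven non-hydrogen atoms, an ethene in which C8 carries both nitrogen substituents and the other alkene carbon carries two hydrogens. The isocyanate group is a chain of nitrogen, carbon and oxygen joined by two double bonds. The isocyano group is drawn with formal charges: N9 is positive and is bonded to C8 and, by a triple bond, to C5, which is negative and terminal. The two charges cancel, and the molecule is neutral overall. In the step, the bond C8-C5 forms between the alkene carbon and that terminal carbon, and the bond C8-N9 breaks. The two bonds share C8, and their other ends, C5 and N9, are the two atoms of the triple bond. The product carries a cyano group on C8: C5 now bears C8 and N9, N9 is the terminal atom, and both are formally neutral.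

One level throughout, B3LYP-D3(BJ)/def2-SVP, gas phase, geometries and harmonic frequencies included; in this class one molecule passes through the saddle point; each barrier is taken from the minimum at the reactant end of the path. A barrier with zero-point energy is the electronic barrier plus the change in the energy that vibrations retain at absolute zero. This step's barrier goes from 39.5 kcal/mol in electronic energy to 37.8 kcal/mol with zero-point energy: by -1.7 kcal/mol. 135 steps counted for the class: a median correction of -1.7 kcal/mol, four in five between -2.8 kcal/mol and -1.0 kcal/mol; this step's correction lies inside that range. With 1.7 kcal/mol taken off, the electronic barrier met the barrier with zero-point energy within 1.1 kcal/mol in at least four of five counted steps; the same serves for a further step of the class. Checked on this step itself: 37.8 kcal/mol from the rule, 37.8 kcal/mol from the calculation, a distance of 0.0 kcal/mol, inside the margin.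

How often such an estimate holds was counted on some computed cases of the class; for further cases it may hold less often.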